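`C[C@@:7]1(C(F)F)[CH:1]=[CH:8][O:3]1>>C/[C:7](C(F)F)=[CH:1]/[CH:8]=[O:3]`

`C[C@:7]1([N+](=O)[O-])[CH:1]=[CH:8][O:3]1>>C/[C:7]([N+](=O)[O-])=[CH:1]/[CH:8]=[O:3]`

Each of the two reactions drawn here, read from left to right, is a four-electron ring opening of a 2H-oxete.

What stays the same in the difluoromethyl member and the nitro member is the ring and the bond that goes. The ring has four atoms, C7, C1, C8 and O3, with a double bond between C1 and C8, and O3 links C8 back to C7. C7 is the saturated ring carbon, and it carries a methyl group in both molecules. In both reactions O3-C7 breaks and the ring opens; no new bond forms. C1-C7 rises to a double bond, C8-C1 drops to a single bond, and O3-C8 rises to a double bond. The one group that is changed sits on C7, an atom that loses a bond: a difluoromethyl group in the difluoromethyl member, a nitro group, attached through its nitrogen, in the nitro member. Each product is an open-chain unsaturated aldehyde, with C8 and O3 as the aldehyde group and C7 holding the methyl group and the changed group.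

One set of geometries, from the gas phase, serves both media; two barriers that lie 1.0 kcal/mol or less apart count as too close to call; the zero of both barriers is the reactant at its lowest located minimum; the kind of energy and the level stay the same throughout: electronic energy, at B3LYP-D3(BJ)/def2-SVP. In the gas phase one finds a barrier of 24.8 kcal/mol for the difluoromethyl member and of 26.0 kcal/mol for the nitro member, a gap of 1.2 kcal/mol with the difluoromethyl member as the lower. The difluoromethyl member comes to a barrier of 24.0 kcal/mol in a conductor-like polarizable continuum model of toluene, the nitro member to one of 25.4 kcal/mol; between the two lies a gap of 1.4 kcal/mol, the difluoromethyl member being the lower. With the change of medium the difluoromethyl member's barrier moves by -0.8 kcal/mol and the nitro member's by -0.6 kcal/mol; the gap, the nitro member's barrier less the difluoromethyl member's, goes from +1.2 kcal/mol to +1.4 kcal/mol: a move of 0.2 kcal/mol. Taking the counted pairs of the class together, 368 pairs of 264 reactions, barriers move by 1.0 kcal/mol in the median, gaps by 0.2 kcal/mol, each taken without its sign; in eight of ten pairs the gap moves by 0.5 kcal/mol at most; 296 of the pairs have a gap that is called in the gas phase: in the conductor-like model of toluene the order is kept in 289 of these, turned round in none and too close to call in 7; this pair is among those counted. Where a further pair of the class comes in, what the gap is in the gas phase serves as the estimate in the conductor-like model of toluene, and 0.5 kcal/mol is what eight of ten keep within; the barriers themselves move at least twice as far: 1.0 kcal/mol in the median against 0.2 kcal/mol; these numbers are on the change of medium alone, not on how true the continuum model is. This pair's own move of the gap, 0.2 kcal/mol, lies within the 0.5 kcal/mol of eight in ten; the pair's order holds: the difluoromethyl member has the lower barrier in the gas phase and in the conductor-like model of toluene.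

How often such an estimate holds was counted on some computed cases of the class; for further cases it may hold less often.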